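`CC(C)(C)[NH:2]/[N:4]=[CH:8]\[CH2:1]C`

Reading the drawing from the left, a tert-butyl group sits on N2 and an ethyl group sits on C8, joined through its methylene carbon C1, in the step `CC(C)(C)[NH:2]/[N:4]=[CH:8]\[CH2:1]C>>CC(C)(C)[N:2]=[N+:4]=[CH-:8].C[CH3:1]`. A carbon-hydrogen bond forms, a carbon-carbon bond breaks, a hydrogen-nitrogen bond breaks and a nitrogen-nitrogen single bond becomes a double bond: this pattern the step shares with the other members of its class, steps that start from one molecule, all from a public data set, all recomputed alike. Of a structure only the changing bonds, and which of them have an atom in common, decide on membership; 10 non-hydrogen atoms is the largest member's size. The reactant is one molecule, the tert-butyl hydrazone of propanal. N2 bears the tert-butyl group and H2 and has a single bond to N4, and N4 has a double bond to C8. C8 bears one hydrogen and the ethyl group, and C1 carries two hydrogens and a methyl group. In this step C1-C8 breaks, which takes the ethyl group off the hydrazone carbon. N2-H2 breaks and C1-H2 forms, which puts H2 on the carbon that has just been cut free. At the saddle point the reacting atoms C1, H2, N2, N4 and C8 form a ring of five atoms. Two molecules come out. One is ethane, made of the ethyl group and H2. The other is a chain of three reacting atoms in which N2-N4 rises to a double bond; N2 now bears the tert-butyl group alone, N4 carries a positive charge, and C8 bears a negative charge and one hydrogen. On geometries from B3LYP-D3(BJ)/def2-SVP throughout: electronic energies in the gas phase, with barriers from the minimum at the reactant end of the path. The barrier of this step: 82.4 kcal/mol at B3LYP-D3(BJ)/def2-SVP; 88.1 kcal/mol at ωB97M-V/def2-TZVP; the move, +5.7 kcal/mol. That move has a median of +7.3 kcal/mol in its class (57 steps computed alike) and runs from +5.9 kcal/mol to +8.8 kcal/mol in eight of ten: this step lies under the lower end of that span. Take the barrier at B3LYP-D3(BJ)/def2-SVP of a next step computed alike and add the median of its class; the barrier at ωB97M-V/def2-TZVP should lie within 1.5 kcal/mol of that: of the steps counted, eight of ten or more bear that out. Taken as it is, this step's barrier at B3LYP-D3(BJ)/def2-SVP misses the one at ωB97M-V/def2-TZVP by 5.7 kcal/mol; with the median added it reads 89.7 kcal/mol and misses by 1.6 kcal/mol: outside the allowance. The 57 steps counted include this step.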